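`O=[C:9]=[CH:3]F.COC[CH:2]=[O:5]>>COC[C@H:2]1[C@@H:3](F)[C:9](=O)[O:5]1`

`O=[C:9]=[CH:3]Br.COC[CH:2]=[O:5]>>COC[C@H:2]1[C@@H:3](Br)[C:9](=O)[O:5]1`

One class holds both reactions shown: taken from left to right as drawn, either one is a [2+2] cycloaddition of a ketene with a carbonyl compound to a beta-lactone.

One group separates the two drawings: the fluorine on C3 of the fluoro member is a bromine in the bromo member. The left-hand side of each reaction holds two separate molecules. One is a ketene carrying that halogen on C3, with C3 double-bonded to C9 and C9 double-bonded to its oxygen. The other is an aldehyde with a methoxymethyl group on C2, and C2 is double-bonded to O5. The right-hand side of each holds one molecule, a beta-lactone, whose four-membered ring is made up of C2, C3, C9 and O5. For both members, the new bonds on the right-hand side are C3-C2 and C9-O5. C3-C9 drops to a single bond, and C2-O5 drops to a single bond. On each side the changed group stands directly on C3, one of the atoms whose bonds change. In the product, C3 is the ring carbon between C2 and C9.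

Gas phase and electronic energy are common to the four reaction energies; at neither level is a structure relaxed again: reactants and products stand as optimised at B3LYP-D3(BJ)/def2-SVP; lower means further towards the negative; at 1.0 kcal/mol or less apart, two reaction energies are too close to call; both reaction energies are defined alike: the difference between the separate, relaxed molecules of the two sides, with the left-hand side subtracted.

The reaction energies at M06-2X/def2-TZVP are -44.9 kcal/mol (the fluoro member) and -36.8 kcal/mol (the bromo member): a difference of 8.1 kcal/mol, and the fluoro member lies lower.

Taken at ωB97M-V/def2-TZVP, the reaction energy is -46.0 kcal/mol in the fluoro member's case and -38.1 kcal/mol in the bromo member's: a difference of 7.9 kcal/mol, and the fluoro member lies lower.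

Run the bromo member's reaction forwards and the fluoro member's backwards, on paper: the energy of that exchange is the bromo member's reaction energy less the fluoro member's.

On going from M06-2X/def2-TZVP to ωB97M-V/def2-TZVP the reaction energy of the fluoro member shifts by -1.1 kcal/mol, the one of the bromo member by -1.3 kcal/mol; the difference was +8.1 kcal/mol and becomes +7.9 kcal/mol: a change of 0.2 kcal/mol.

For this class the count runs over 461 pairs, which draw on 357 reactions: the median sizes are 1.6 kcal/mol for the shift of a reaction energy and 0.3 kcal/mol for the change of a difference; in eight pairs out of ten the change stays at 0.5 kcal/mol or less; of 388 pairs with a lower member at M06-2X/def2-TZVP, that member is still the lower at ωB97M-V/def2-TZVP in 384, the other one in none, and the call is too close in 4; this pair was itself counted for the class.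

For a pair of the class that was not counted, take the difference at ωB97M-V/def2-TZVP to be its value at M06-2X/def2-TZVP: within 0.5 kcal/mol of that value eight times out of ten; the ranking is kept in 384 of 388 ranked pairs; for a single reaction energy the median shift is 1.6 kcal/mol: at least twice a difference's 0.3 kcal/mol; the 0.5 kcal/mol reflects how the differences scatter, not how accurate either level is.

Carried over unchanged, this pair's difference would be off by 0.2 kcal/mol, within the 0.5 kcal/mol allowed; at M06-2X/def2-TZVP as at ωB97M-V/def2-TZVP, the lower reaction energy belongs to the fluoro member.

How often such an estimate holds was counted on some computed cases of the class; for further cases it may hold less often.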